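In `CC/[CH:2]=[N+:9](/C)[O-:6]` an ethyl group sits on C2 and a methyl group on N9, which carries the formal positive charge, while O6 carries the formal negative charge. In `CC(=O)O[CH:4]=[CH2:7]` an acetoxy group sits on C4, and C7 is a bare methylene end. The reaction as drawn is `CC/[CH:2]=[N+:9](/C)[O-:6].CC(=O)O[CH:4]=[CH2:7]>>CC[C@@H:2]1[N:9](C)[O:6][CH2:7][C@@H:4]1OC(C)=O`. The step drawn here, read from left to right, is a 1,3-dipolar cycloaddition of a nitrone to an alkene. Two bonds form, C2-C4 and O6-C7. C2-N9 drops to a single bond, and C4-C7 drops to a single bond. The product holds a five-membered ring of C2, N9, O6, C7 and C4, and the transition state treated in this discussion is the exo one.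

The forecaster reasoned that the nitrone, with alkyl groups on carbon and nitrogen, should be relatively unactivated. It also reasoned that the acetoxy-bearing alkene should be only mildly polarized. The forecaster judged that barriers for simple monosubstituted alkenes would be a fair guide to this one. The forecaster reasoned that two new single bonds would replace the pi bond of the alkene and the pi system of the nitrone. The forecaster thought the ester and alkyl groups would have little effect on the reaction energy.

For the numbers, what follows is electronic energy at ωB97M-V/def2-TZVP on geometries from B3LYP-D3(BJ)/def2-SVP in the gas phase, with each barrier counted from the separated molecules, wherever nothing else is named. The calculation gives the step a barrier that comes to 16.2 kcal/mol in electronic energy above the separated molecules at ωB97M-V/def2-TZVP//B3LYP-D3(BJ)/def2-SVP in the gas phase. On the height of this saddle point, the blind forecast of 15.0 kcal/mol for the barrier in electronic energy above the separated molecules at ωB97M-V/def2-TZVP//B3LYP-D3(BJ)/def2-SVP in the gas phase was 1.2 kcal/mol too low, which counts as a hit.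

Each kind of energy places the same saddle point anew. Zero-point energy comes in with a barrier that comes to 17.7 kcal/mol in electronic energy with zero-point energy above the separated molecules at ωB97M-V/def2-TZVP//B3LYP-D3(BJ)/def2-SVP in the gas phase. Enthalpy comes next, with a barrier that comes to 17.0 kcal/mol in enthalpy above the separated molecules at ωB97M-V/def2-TZVP//B3LYP-D3(BJ)/def2-SVP in the gas phase. Free energy then brings a barrier that comes to 30.9 kcal/mol in free energy (harmonic, 1 atm) above the separated molecules at ωB97M-V/def2-TZVP//B3LYP-D3(BJ)/def2-SVP in the gas phase. The treatment of the low modes is a further choice, and it yields a barrier that comes to 31.6 kcal/mol in free energy (low modes after Grimme, 1 atm) above the separated molecules at ωB97M-V/def2-TZVP//B3LYP-D3(BJ)/def2-SVP in the gas phase.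

A standard state fixes the concentration to which a free energy refers, and for dissolved molecules that is a molar concentration of each species, in place of a fixed pressure. The molar state brings a barrier that comes to 29.0 kcal/mol in free energy (harmonic, 1 M) above the separated molecules at ωB97M-V/def2-TZVP//B3LYP-D3(BJ)/def2-SVP in the gas phase. With the low modes treated as before, the calculation arrives at a barrier that comes to 29.7 kcal/mol in free energy (low modes after Grimme, 1 M) above the separated molecules at ωB97M-V/def2-TZVP//B3LYP-D3(BJ)/def2-SVP in the gas phase.

All of these barriers count from the separated molecules. The complex that the two partners form offers a second zero, and from it the calculation gives a barrier that comes to 21.5 kcal/mol in electronic energy above the complex of the two partners at ωB97M-V/def2-TZVP//B3LYP-D3(BJ)/def2-SVP in the gas phase. The same complex serves for free energy, with a barrier that comes to 25.2 kcal/mol in free energy (harmonic, 1 atm) above the complex of the two partners at ωB97M-V/def2-TZVP//B3LYP-D3(BJ)/def2-SVP in the gas phase.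

The path ends with a -26.1 kcal/mol reaction energy in electronic energy between the minima at the two ends of the path at ωB97M-V/def2-TZVP//B3LYP-D3(BJ)/def2-SVP in the gas phase. The same path also carries a -20.3 kcal/mol reaction energy in electronic energy between the minima at the two ends of the path at B3LYP-D3(BJ)/def2-SVP in the gas phase. The two sides show a -31.0 kcal/mol reaction energy in electronic energy between the separate, relaxed molecules of the two sides at ωB97M-V/def2-TZVP//B3LYP-D3(BJ)/def2-SVP in the gas phase. The blind forecast of -31.0 kcal/mol for the reaction energy in electronic energy between the separate, relaxed molecules of the two sides at ωB97M-V/def2-TZVP//B3LYP-D3(BJ)/def2-SVP in the gas phase was exactly right, which counts as a hit.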